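In `COC(=O)[C:4]#[N+:8][N-:7]C.CCCC[C:3]#[CH:1]>>CCCC[c:3]1[n:7](C)[n:8][c:4](C(=O)OC)[cH:1]1`, the bonds that have to be made are C4-C1 and N7-C3. As drawn, from left to right, this step is a 1,3-dipolar cycloaddition of a nitrile imine to an alkyne. The nitrile imine `C[N-:7][N+:8]#[C:4]C(=O)OC` is built on a chain of three atoms: C4 is joined by a triple bond to N8, which carries a positive formal charge, and N8 is joined by a single bond to N7, which carries a negative formal charge. C4 bears the methyl ester group through its carbonyl carbon, and N7 bears a methyl group. The alkyne `[CH:1]#[C:3]CCCC` is terminal: C1-C3 is a triple bond, C1 carries one hydrogen, and C3 carries an unbranched butyl chain. The triple bonds C4-N8 and C1-C3 each drop to a ring bond. The product `CCCC[c:3]1[cH:1][c:4](C(=O)OC)[n:8][n:7]1C` is a neutral pyrazole with a new five-membered ring, and its two nitrogen atoms are neighbours in that ring. N7 now bears its methyl group and a bond to C3, which holds the butyl chain, while C4 now bears the ester group and a bond to C1, which holds the hydrogen. The two barriers are taken from the separated molecules; one level serves throughout, B3LYP-D3(BJ)/def2-SVP in the gas phase, for geometries and harmonic frequencies too; in this class two molecules meet at the saddle point. To the electronic barrier is added the change in zero-point energy, the energy that a molecule's vibrations keep even at absolute zero. This step's barrier: 3.3 kcal/mol in electronic energy, 3.7 kcal/mol with zero-point energy; the correction is +0.4 kcal/mol. 155 steps of the class are counted: their median correction is +0.7 kcal/mol, and four of five run from +0.4 kcal/mol to +1.1 kcal/mol; this step's correction lies at the lower end of that range. A margin of 0.4 kcal/mol around the electronic barrier plus 0.7 kcal/mol took in at least four in five of these steps: keep it for a further step. On this step the rule predicts 4.0 kcal/mol, the calculation finds 3.7 kcal/mol, 0.3 kcal/mol away, inside the margin.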